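The phenoxy member is drawn as `CS[C:9](=[S:1])[O:2][c:3]1ccccc1Oc1ccccc1>>CS[C:9]([S:1][c:3]1ccccc1Oc1ccccc1)=[O:2]`, and the methoxy member as `COc1cccc[c:3]1[O:2][C:9](SC)=[S:1]>>COc1cccc[c:3]1[S:1][C:9](SC)=[O:2]`. Taken from left to right as drawn, each of the two reactions is a 1,3 shift of an aryl group from oxygen to sulfur in O-aryl thiono compounds.

The single change between the two structures is one group on the benzene ring that holds C3: a phenoxy group in the phenoxy member, a methoxy group in the methoxy member. In the phenoxy member, the oxygen of that group links the ring to a second, unsubstituted benzene ring; in the methoxy member, it links the ring to a methyl carbon.

On the left-hand side of both reactions, the central carbon C9 carries a methylthio group, a double bond to the sulfur S1 and a single bond to the oxygen O2, and O2 joins C9 to the ring at C3. On the right-hand side of both, the ring stands on S1 and C9 is a carbonyl carbon. The right-hand side has the new bond C3-S1, and C3-O2 is gone. C9-S1 drops to a single bond, and O2-C9 rises to a double bond.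

The changed group stands on the ring carbon next to C3, on both sides of both reactions. It is therefore next to an atom whose bonds change, and its own oxygen lies two bonds from C3.

Structures are not part of the comparison: reactants and products are those optimised at B3LYP-D3(BJ)/def2-SVP for both levels; both reaction energies are defined alike: the difference between the reactant and the product, each at its lowest located minimum, with the left-hand side subtracted; a difference of 1.0 kcal/mol or less is too close to call; above that, the lower reaction energy is the more negative or less positive one; what is compared throughout is the electronic reaction energy in the gas phase.

For the reaction energy at B3LYP-D3(BJ)/def2-SVP the calculation returns -13.2 kcal/mol for the phenoxy member and -14.3 kcal/mol for the methoxy member: the methoxy member is lower in reaction energy by 1.1 kcal/mol.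

At B3LYP-D3(BJ)/def2-TZVP the reaction energy of the phenoxy member is -15.4 kcal/mol and that of the methoxy member -16.5 kcal/mol, so that the methoxy member lies 1.1 kcal/mol lower.

Run the methoxy member's reaction forwards and the phenoxy member's backwards, on paper: the energy of that exchange is the methoxy member's reaction energy less the phenoxy member's.

Between B3LYP-D3(BJ)/def2-SVP and B3LYP-D3(BJ)/def2-TZVP the shifts in reaction energy are -2.2 kcal/mol for the phenoxy member, -2.2 kcal/mol for the methoxy member: the difference stays at -1.1 kcal/mol, the same to the tenth.

The count for this class covers 160 pairs built from 145 reactions: this change of level shifts a reaction energy by 2.4 kcal/mol and the difference within a pair by 0.1 kcal/mol, median sizes; in eight pairs out of ten the difference changes by at most 0.4 kcal/mol; a lower member is named at B3LYP-D3(BJ)/def2-SVP in 60 pairs; at B3LYP-D3(BJ)/def2-TZVP that member stays lower in 51, gives way in none, and the call is too close in 9; this pair was itself counted for the class.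

On a further pair from this class, the difference at B3LYP-D3(BJ)/def2-SVP is kept as the estimate at B3LYP-D3(BJ)/def2-TZVP, with 0.4 kcal/mol either way covering eight cases out of ten; of the 60 ranked pairs the ranking survives in 51; for a single reaction energy the median shift is 2.4 kcal/mol: at least twice a difference's 0.1 kcal/mol; what is measured is the change of level, not the error of either level.

The rule holds exactly here: the difference is the same to the tenth at both settings; and the methoxy member keeps the lower reaction energy from B3LYP-D3(BJ)/def2-SVP to B3LYP-D3(BJ)/def2-TZVP.

How often such an estimate holds was counted on some computed cases of the class; for further cases it may hold less often.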